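I take the structures as drawn: `C1CC[C@@:4](C2CC2)([N+:3](=[O:5])[O-:7])[CH2:8]CC1>>[O:5]=[N:3][OH:7].C1CC[C:4](C2CC2)=[CH:8]CC1`. C4 is a ring carbon, and the ring has seven atoms. C4 carries two groups, the nitro group and a cyclopropyl group. C8 is its neighbour in the ring and holds H8. O7 is one of the two nitro oxygens. I read off the bonds next. The H8-O7 bond forms. The H8-C8 bond breaks, and so does C4-N3. C8-C4 rises to a double bond, so the new alkene lies in the ring, with the cyclopropyl group on C4.

The step drawn here, read from left to right, is a five-centre loss of nitrous acid from a nitroalkane.

I now have one saddle point to think about. How high is it? Which number do I call the barrier? What happens to that number as I change the kind of energy? And from where do I count?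

I fix my convention: unless something else is named, barriers are counted from the reactant at its lowest located minimum and given in electronic energy, in the gas phase, at ωB97M-V/def2-TZVP//B3LYP-D3(BJ)/def2-SVP. The saddle point then has a barrier of 41.5 kcal/mol in electronic energy above the reactant at its lowest located minimum at ωB97M-V/def2-TZVP//B3LYP-D3(BJ)/def2-SVP in the gas phase.

I start with the bare electronic energy and move one kind at a time. Next I include the zero-point energy, which brings me to a barrier of 36.3 kcal/mol in electronic energy with zero-point energy above the reactant at its lowest located minimum at ωB97M-V/def2-TZVP//B3LYP-D3(BJ)/def2-SVP in the gas phase. Enthalpy is the next kind, with a barrier of 36.7 kcal/mol in enthalpy above the reactant at its lowest located minimum at ωB97M-V/def2-TZVP//B3LYP-D3(BJ)/def2-SVP in the gas phase. Free energy comes after it, with a barrier of 35.7 kcal/mol in free energy (harmonic, 1 atm) above the reactant at its lowest located minimum at ωB97M-V/def2-TZVP//B3LYP-D3(BJ)/def2-SVP in the gas phase.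

Soft vibrations get a separate treatment. The treatment of low modes after Grimme gives each vibration an entropy between that of a harmonic oscillator and that of a free rotor, closer to the rotor the softer the vibration, while zero-point energy and enthalpy stay harmonic. With the low modes handled that way, I get a barrier of 35.7 kcal/mol in free energy (low modes after Grimme, 1 atm) above the reactant at its lowest located minimum at ωB97M-V/def2-TZVP//B3LYP-D3(BJ)/def2-SVP in the gas phase. Changing the standard state gives a barrier of 35.7 kcal/mol in free energy (low modes after Grimme, 1 M) above the reactant at its lowest located minimum at ωB97M-V/def2-TZVP//B3LYP-D3(BJ)/def2-SVP in the gas phase. The same change on the harmonic modes gives a barrier of 35.7 kcal/mol in free energy (harmonic, 1 M) above the reactant at its lowest located minimum at ωB97M-V/def2-TZVP//B3LYP-D3(BJ)/def2-SVP in the gas phase.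

Now the starting point. So far I have counted from the reactant at its lowest located minimum. The minimum at the reactant end of the path is a starting point of its own. Counted from there, the saddle point has a barrier of 39.8 kcal/mol in electronic energy above the minimum at the reactant end of the path at ωB97M-V/def2-TZVP//B3LYP-D3(BJ)/def2-SVP in the gas phase.

Where does the step lead? The path ends in `O=NO` and `C1=C(C2CC2)CCCCC1`. The step has a reaction energy of 11.2 kcal/mol in electronic energy between the minima at the two ends of the path at ωB97M-V/def2-TZVP//B3LYP-D3(BJ)/def2-SVP in the gas phase. It also has a reaction energy of 13.7 kcal/mol in electronic energy between the minima at the two ends of the path at B3LYP-D3(BJ)/def2-SVP in the gas phase.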